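What sits on or next to the reacting atoms in `CC(=O)O[C:8](=[CH2:4])[CH-:7][N+:9](C)=[CH2:2]>>CC(=O)O[C:8]1=[CH:7][N:9](C)[CH2:2][CH2:4]1`? An acetoxy group stands on C8 through its single-bonded oxygen, and a methyl group stands on N9. C2 and C4 are the two methylene ends, with C4 joined to C8 and C2 joined to N9. C7, between C8 and N9, bears one hydrogen.

The step drawn here, read from left to right, is a 1,5-electrocyclisation of a C-vinyl azomethine ylide.

What is the molecule on the left? It is neutral overall and carries two formal charges, plus on N9 and minus on C7. Its reacting atoms make an open chain of five, C4, C8, C7, N9 and C2, with a double bond at each end: C8-C4 and N9-C2.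

What is the molecule on the right? It is a five-membered ring of four carbons and one nitrogen, and it carries no formal charges. Its one ring double bond is C7-C8.

Which bonds are new, and which are gone? C2-C4 forms and closes the ring. No bond breaks in the drawing. C8-C4 drops to a single bond, N9-C2 drops to a single bond, and C7-C8 rises to a double bond.

Reaction energies are differences between the reactant and the product, each at its lowest located minimum; all energies are electronic energies in the gas phase; one set of geometries, optimised at B3LYP-D3(BJ)/def2-SVP, serves both levels.

From B3LYP-D3(BJ)/def2-SVP to ωB97M-V/def2-TZVP this step's reaction energy goes from -37.2 kcal/mol to -43.4 kcal/mol: the reaction energy shifts by -6.2 kcal/mol.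

Among the 124 steps counted for this class, the median shift is -6.4 kcal/mol, with eight of ten between -8.1 kcal/mol and -3.9 kcal/mol; this step, one of those counted, lies inside that span.

For a further step in this class, take 6.4 kcal/mol off the value at B3LYP-D3(BJ)/def2-SVP, and the result estimates its reaction energy at ωB97M-V/def2-TZVP, allowing 2.5 kcal/mol, that span's farthest reach from its median; it is the shift's spread that the margin measures: how near either level comes to the true value is another matter.

Worked on this step, -37.2 kcal/mol less 6.4 kcal/mol makes -43.6 kcal/mol; at ωB97M-V/def2-TZVP the calculation gives -43.4 kcal/mol; 0.2 kcal/mol apart, inside the margin.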